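A: Start with the reactant, `COC(=O)[C:8]1=[C:3](OC(F)(F)F)[C@H:5]2O[C@@H:1]1[CH:7]=[CH:4]2`. C1 and C5 are the two bridgehead carbons, linked through the bridging oxygen. C1 is bonded to C8, which carries the ester group, and C5 is bonded to C3, which carries the trifluoromethoxy group. C8 and C3 share a double bond. C7 sits on C1, C4 sits on C5, and C7 and C4 share the other double bond.

B: What does the drawing make of it?

A: The reaction as drawn is `COC(=O)[C:8]1=[C:3](OC(F)(F)F)[C@H:5]2O[C@@H:1]1[CH:7]=[CH:4]2>>COC(=O)[C:8]#[C:3]OC(F)(F)F.o1[cH:5][cH:4][cH:7][cH:1]1`. As drawn, from left to right, this step is a retro-Diels-Alder loss of an alkyne from a 7-oxanorbornadiene to a furan.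

B: Which bonds have to change?

A: C5-C3 and C1-C8 break. C8-C3 becomes the triple bond of the alkyne, which keeps the ester group on C8 and the trifluoromethoxy group on C3. C7-C4 loses double-bond character, while C5-C4 and C7-C1 gain double-bond character in the furan, where the bridging oxygen stays bonded to C1 and C5.

B: So the drawing leaves open the height of the barrier, the place of the transition state and the order of the two breaks. What do we track?

A: The two breaking bonds, C5-C3 and C1-C8. The level is B3LYP-D3(BJ)/def2-SVP in the gas phase and the energies are given in electronic energy, unless something else is named; a barrier is counted from the minimum at the reactant end of the path. Also, by bond order is meant the Wiberg bond order in the IAO basis.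

B: What lengths do C5-C3 and C1-C8 show on the way to the transition state?

A: In the calculation, 27% into the stretch of the path in which the bonds change, the electronic energy at B3LYP-D3(BJ)/def2-SVP in the gas phase stands at 32.1 kcal/mol above the minimum at the reactant end of the path; C5-C3 is 1.61 Å long (bond order 0.83), C1-C8 is 2.14 Å long (0.54).

B: Where does the transition state lie?

A: The transition state lies at 59% of the stretch of the path in which the bonds change, and judged by how far the bond changes have come, the transition state is late.

B: How high does it stand?

A: The climb comes out as a 39.1 kcal/mol barrier in electronic energy above the minimum at the reactant end of the path at B3LYP-D3(BJ)/def2-SVP in the gas phase, set beside a 45.6 kcal/mol barrier in electronic energy above the minimum at the reactant end of the path at ωB97M-V/def2-TZVP//B3LYP-D3(BJ)/def2-SVP in the gas phase.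

B: Do C5-C3 and C1-C8 break together or one after the other?

A: Along the path the bonds change in one stage, and along the path C1-C8 changes before C5-C3.

B: At which points does each of the two pass the midpoint of its change?

A: C1-C8 reaches half of its change at 32% of the stretch of the path in which the bonds change, and C5-C3 reaches half of its change at 60% of that stretch.

B: What do C5-C3 and C1-C8 show on the far side of the transition state?

A: 75% into the stretch of the path in which the bonds change, the electronic energy at B3LYP-D3(BJ)/def2-SVP in the gas phase stands at 36.1 kcal/mol above the minimum at the reactant end of the path; C5-C3 is 2.18 Å long (bond order 0.21), C1-C8 is 2.74 Å long (0.08). At 75% of that stretch the path is not yet at its end: the energy there lies 16.5 kcal/mol above the minimum at the product end of the path. The step as a whole carries a reaction energy of 19.6 kcal/mol in electronic energy between the minima at the two ends of the path at B3LYP-D3(BJ)/def2-SVP in the gas phase.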